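`FC(F)(F)c1ccc(S[C:6]([O:8][CH2:1][CH:3]=[CH2:4])=[S:9])cc1`

Three groups sit on C6 in the drawing: the doubly bonded sulfur S9, the oxygen O8 that carries an allyl chain, and a second sulfur that carries a benzene ring with a trifluoromethyl group para to it, as the reaction shows: `FC(F)(F)c1ccc(S[C:6]([O:8][CH2:1][CH:3]=[CH2:4])=[S:9])cc1>>FC(F)(F)c1ccc(S[C:6](=[O:8])[S:9][CH2:4][CH:3]=[CH2:1])cc1`. The step drawn here, read from left to right, is a concerted [3,3] rearrangement of an O-allylic thiono compound to the S-allylic thiolo compound. The allyl chain is bonded to O8 through the methylene carbon C1, which is bonded in turn to C3; C3 bears one hydrogen and a double bond to the terminal methylene carbon C4. The atoms S9, C6, O8, C1, C3 and C4 make up an unbranched chain with a double bond at each end, and its two ends are S9 and C4. Between the two structures, S9-C4 forms and O8-C1 breaks. At the saddle point the six reacting atoms form a ring with the chair shape. C6-O8 rises to a double bond and S9-C6 drops to a single bond, which leaves C6 with two sulfurs and a carbonyl oxygen. C1-C3 rises to a double bond and C3-C4 drops to a single bond, which leaves the allyl group bonded to S9 through C4, with the methylene carbon C1 at its free end.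

Electronic energies in the gas phase, barriers from the reactant at its lowest located minimum; both levels on geometries from B3LYP-D3(BJ)/def2-SVP. At B3LYP/def2-SVP this step's barrier is 28.1 kcal/mol, at B3LYP-D3(BJ)/def2-SVP 26.5 kcal/mol: a move by -1.6 kcal/mol. Of its class 201 steps are computed alike: for them that move has a median of -2.2 kcal/mol, and eight of ten lie between -3.5 kcal/mol and -1.0 kcal/mol: this step lies inside that span. Take the barrier at B3LYP/def2-SVP of a next step computed alike and add the median of its class; the barrier at B3LYP-D3(BJ)/def2-SVP should lie within 1.3 kcal/mol of that: the sum lay that near in eight of ten or more of the steps counted. Taken as it is, this step's barrier at B3LYP/def2-SVP misses the one at B3LYP-D3(BJ)/def2-SVP by 1.6 kcal/mol; the class's median added gives a sum of 25.9 kcal/mol, 0.6 kcal/mol away: within the allowance. This step is itself among the 201 steps counted.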